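`[H]/[N:3]=[C:4](N)/[C:9](C)=[CH:6]/C.[H][H]`

Question: how does dihydrogen add across the chain N3, C4, C9, C6 of `[H]/N=C(N)/C(C)=C/C`, where does the transition state lie, and how high is the barrier?

Start with the groups on the reacting atoms of `[H]/[N:3]=[C:4](N)/[C:9](C)=[CH:6]/C`. N3 is an imine nitrogen that carries one hydrogen and is doubly bonded to C4. C4 also carries an amino group. C9 bears a methyl group and is doubly bonded to C6, which carries one hydrogen and a methyl group. The partner is `[H][H]`, and the product is `C[CH2:6][C:9](C)=[C:4](N)[NH2:3]`. Comparing the two sides shows what must happen. Ha-Hb breaks. N3-Ha forms at the nitrogen end of the chain, and C6-Hb forms at the carbon end. C4-N3 drops to a single bond, C6-C9 drops to a single bond, and C4-C9 rises to a double bond. The reacting atoms N3, C4, C9, C6, Hb and Ha make a ring of six atoms in the transition state.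

What would one expect from the structures alone? The forecaster pictured six electrons moving round a closed loop, so it expected one continuous passage through one transition state. The forecaster reasoned that N3 would take up a proton-like hydrogen while C6 would accept a hydride-like one. It therefore expected the hydrogen molecule to be polarised toward N3 and stretched at the outset, and it expected the bond at C6 to close afterwards. The forecaster thought that splitting a strong bond in such a ring should be costly, and it expected the polar character and the methyl groups to ease that cost only in part. The forecaster argued that much breaking would be needed ahead of the new bonds, so the transition state should lie roughly midway.

Two conventions come before the numbers. For the energies, barriers are counted from the complex of the two partners; unless something else is named they are given in electronic energy, in the gas phase, at B3LYP-D3(BJ)/def2-SVP. For the bonds, by bond order is meant the Wiberg bond order in the IAO basis.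

Now walk the path from the reactant end. The place to look is the hydrogen molecule held between N3 and C6, close to the top of the climb: at 48% of the stretch of the path in which the bonds change the electronic energy at B3LYP-D3(BJ)/def2-SVP in the gas phase is 27.0 kcal/mol above the complex of the two partners, with C6-Hb at 1.84 Å (bond order 0.19), N3-Ha at 1.44 Å (0.32), Ha-Hb at 0.91 Å (0.61). On the location of the top itself, the transition state comes at 57% of the stretch of the path in which the bonds change. The calculation gives a barrier of 28.6 kcal/mol in electronic energy above the complex of the two partners at B3LYP-D3(BJ)/def2-SVP in the gas phase. Beside it stands a barrier of 33.8 kcal/mol in electronic energy above the complex of the two partners at ωB97M-V/def2-TZVP//B3LYP-D3(BJ)/def2-SVP in the gas phase. On the height: the blind forecast of 38.0 kcal/mol for the barrier in electronic energy above the complex of the two partners at B3LYP-D3(BJ)/def2-SVP in the gas phase came out 9.4 kcal/mol too high. On the position: the blind forecast that the transition state would be central holds: judged by how far the bond changes have come, the transition state is central.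

Next comes the question of sequence among the three bonds to hydrogen. At the saddle point the calculation finds that at the transition state, Ha-Hb is further along than C6-Hb. On the sequence along the whole path: the blind forecast that Ha-Hb would change before C6-Hb along the path has the numbers leaning in its favour: they put Ha-Hb ahead, though not by enough on every measure for a firm call.

What remains is the product end, and the place to look is the two hydrogens on their new atoms: at 99% of the stretch of the path in which the bonds change the electronic energy at B3LYP-D3(BJ)/def2-SVP in the gas phase is -5.4 kcal/mol above the complex of the two partners, with C6-Hb at 1.23 Å (bond order 0.87), N3-Ha at 1.03 Å (0.87), Ha-Hb at 1.56 Å (0.03). On the shape of the path: the blind forecast that the path would run in one stage holds: the path has a single stage.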